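How do I read this step from its two structures, `CC[C:2](C1CC1)=[O+:3][BH-:6](C)C>>CC[C@@H:2](C1CC1)[O:3][B:6](C)C`?

Look at the reacting atoms as drawn. C2 carries an ethyl group and a cyclopropyl group, and a double bond joins it to O3, which bears a formal positive charge. B6 carries two methyl groups and H6, and it bears a formal negative charge. As drawn, from left to right, this step is a hydride shift from boron to carbon in the Lewis adduct of a borane and a carbonyl compound.

The left-hand molecule, `CC[C:2](=[O+:3][BH-:6](C)C)C1CC1`, is ethyl cyclopropyl ketone with its oxygen, O3, bound to B6 of dimethylborane. The right-hand molecule, `CC[C@H:2]([O:3][B:6](C)C)C1CC1`, is a neutral alkoxyborane, in which O3 joins the carbon skeleton to the dimethylboryl group. On the product side H6-C2 is the new bond, and the B6-H6 bond is gone. C2-O3 drops to a single bond. C2 is three-coordinate in the adduct and four-coordinate in the product, where its four different groups make it a stereocentre, drawn with one defined configuration. B6 is four-coordinate in the adduct and three-coordinate in the product. The formal charges on O3 and B6 appear on the left-hand side alone.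

In this class one molecule becomes another; geometries, harmonic frequencies and energies are all computed at B3LYP-D3(BJ)/def2-SVP in the gas phase; both reaction energies are taken between the reactant and the product, each at its lowest located minimum, the reactant side's energy being taken off the product side's; 298.15 K, every species an ideal gas at 1 atm. The electronic reaction energy of this step, -36.8 kcal/mol, becomes -34.8 kcal/mol in free energy: the correction amounts to +2.0 kcal/mol. The number of molecules stays the same, so translation and nearly all rotation carry over: the entropy term alone comes to +0.4 kcal/mol; the remaining +1.6 kcal/mol of the correction comes from zero-point energy and thermal enthalpy. Over 14,077 computed steps of every class in which one molecule becomes another (up to 26 non-hydrogen atoms), the correction has a median of 0.0 kcal/mol, and four in five lie between -1.7 kcal/mol and +2.8 kcal/mol; for a step whose class is not counted, that gives: the electronic reaction energy as it stands, margin 2.8 kcal/mol. In this one class 253 steps are counted: median correction +2.8 kcal/mol, four fifths of them between +1.7 kcal/mol and +3.7 kcal/mol; this step lies inside that range. The reaction energy in free energy of a further step of this class is estimated by its electronic reaction energy plus 2.8 kcal/mol, the margin being 1.1 kcal/mol (how far that range reaches from its median); a margin here is on the correction alone, not on the reaction energy's own accuracy. Worked on this step, the rule by the count of molecules keeps -36.8 kcal/mol; computed: -34.8 kcal/mol; 2.0 kcal/mol apart, inside the count's margin of 2.8 kcal/mol. By the class's rule the estimate is -36.8 kcal/mol plus 2.8 kcal/mol, or -34.0 kcal/mol: a gap of 0.8 kcal/mol to the computed -34.8 kcal/mol, inside that rule's margin of 1.1 kcal/mol; of the two the class's rule lands nearer.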